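How high is the barrier of the step `C(c1[c:3](c(nn1C)CC)[Cl:4])(=O)NCc1ccc(C(C)(C)C)nc1.[O-:6][c:2]1ccc(F)cc1>>c1nc(C(C)(C)C)ccc1CNC(c1[c:3](c(nn1C)CC)[O:6][c:2]1ccc(F)cc1)=O.[Cl-:4]`, and how long are C3-O6 and C3-Cl4 at its transition state?

Seeing the structures, the forecaster reasoned that C3 would be a poor site of attack for O6. It reasoned that C3 was the centre carbon of an electron-rich five-membered ring. The forecaster judged the neighbouring amide carbonyl to be the only real activation. It thought the ring nitrogens would help only weakly. The anion should bind to the substrate through the amide hydrogen, and that hydrogen should lower the saddle point. The forecaster expected the cost of pushing charge into the ring to be offset by the attraction between anion and molecule. It argued that joining two species into one at standard pressure would add a further cost in free energy. The barrier should be the sum of that electronic climb and that cost. For the geometry, the forecaster expected bonds to both partners at the saddle point. It judged chloride to be a good leaving group. The forecaster reasoned that the poorly activated ring would require O6 to come close before Cl4 was expelled. It expected a stretched C3-Cl4 and a close C3-O6 contact.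

As drawn, the step is an attack of an anion at a halogen-bearing aromatic carbon.

In the substrate, C3 bears Cl4 and stands between the ring carbon with the ethyl group and the ring carbon with the amide group. In the 4-fluorophenoxide, O6 carries the formal negative charge and is bonded to C2, the ring carbon opposite the fluorine. In the product, O6 is bonded to both C3 and C2, and Cl4 stands apart as chloride. C3-O6 forms and C3-Cl4 breaks.

The neural network potential OrbMol v2 supplied the energies and coordinates.

The measure is gas-phase free energy (low modes treated after Grimme, at 298 K and 1 atm), from the separated molecules.

Across the whole step the computation shows a reaction energy that comes to -14.5 kcal/mol between the separated, relaxed molecules of the two sides. The step has a barrier that comes to 17.9 kcal/mol. The blind guess of 27.0 kcal/mol for the barrier proved 9.1 kcal/mol too high. The path began from a single initial conformer.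

Next comes the saddle point itself. GFN2-xTB provided the Wiberg bond orders and the charges. The optimised structure there has C3-O6 with a bond order of 0.46 at the transition state, C3-Cl4 with a bond order of 0.83 and C2-O6 with a bond order of 1.20.

Now the breaking bond. The reactant has C3-Cl4 at 1.72 Å at the reactant end of the path, and the saddle point shows a C3-Cl4 separation of 1.83 Å in the transition structure. The guess of 2.20 Å for C3-Cl4 proved 0.37 Å too long.

The forming bond remains. The product has a C3-O6 distance of 1.37 Å in the path's last minimum, and the saddle point shows C3-O6 at 1.78 Å at the transition state. The forecast of 1.80 Å for C3-O6 turned out 0.02 Å too long. The potential stands in for ωB97M-V with def2-TZVPD. To match DFT on similar steps, the energy of the saddle point was lowered by three tenths of a kcal/mol. A hydrogen bond that is not drawn joins a hydrogen on nitrogen of the substrate to O6 at the start.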